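The same two molecules stand at the start of both paths: the azide `CS(=O)(=O)[N:5]=[N+:4]=[N-:2]` and the alkyne `CC(C)(C)[C:8]#[CH:9]`. What can be read off them before anything is computed? In the azide, N5 carries the methylsulfonyl group, N2 is the terminal nitrogen, and N4 stands between them. In the alkyne, C8 carries the tert-butyl group and C9 carries a hydrogen. The ends of the azide can meet the ends of the alkyne in two ways, and that choice is the whole fork.

On the path named substituted carbon at substituted nitrogen, drawn `CS(=O)(=O)[N:5]=[N+:4]=[N-:2].CC(C)(C)[C:8]#[CH:9]>>CC(C)(C)[c:8]1[n:5](S(C)(=O)=O)[n:4][n:2][cH:9]1`, N5-C8 forms and N2-C9 forms. On the path named substituted carbon at terminal nitrogen, drawn `CS(=O)(=O)[N:5]=[N+:4]=[N-:2].CC(C)(C)[C:8]#[CH:9]>>CC(C)(C)[c:8]1[n:2][n:4][n:5](S(C)(=O)=O)[cH:9]1`, N5-C9 forms and N2-C8 forms. Each product is a ring of five atoms, with three nitrogens in a row and two carbons. In one product the carbon with the tert-butyl group is bonded to the nitrogen with the sulfonyl group; in the other, the carbon with the hydrogen is.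

Drawings settle nothing beyond this, so the open points have to be stated plainly. Terms come first: bond orders are Wiberg bond orders in the IAO basis and charges are IAO charges, at B3LYP-D3(BJ)/def2-SVP. What charge do the alkyne carbons carry at each transition state? How high is each barrier? How evenly do the two new bonds grow on each path? What does the nitrogen with the sulfonyl group carry?

Take the substituted carbon at substituted nitrogen path. At its transition state the reacting atoms form a ring of five atoms. The two alkyne carbons there carry a charge of 0.05 e on C8 at the transition state of the substituted carbon at substituted nitrogen path and a charge of -0.23 e on C9. Now the other path: the same pair of carbons carries a charge of -0.04 e on C8 at the transition state of the substituted carbon at terminal nitrogen path and a charge of -0.19 e on C9.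

Charges give no height, and height is the next thing to ask for. The level is ωB97M-V/def2-TZVP//B3LYP-D3(BJ)/def2-SVP in the gas phase, the energies are given in electronic energy and a barrier is counted from the separated molecules, unless something else is named. For the two transition states the calculation finds that from the substituted carbon at substituted nitrogen path to the substituted carbon at terminal nitrogen path the barrier in electronic energy above the separated molecules at ωB97M-V/def2-TZVP//B3LYP-D3(BJ)/def2-SVP in the gas phase goes up by 1.9 kcal/mol, from 17.8 kcal/mol to 19.7 kcal/mol. Here the verdict can be placed: the substituted carbon at substituted nitrogen path is favoured over the substituted carbon at terminal nitrogen path, of the paths computed.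

And the two products, once relaxed? The reaction energy in electronic energy between the separate, relaxed molecules of the two sides at ωB97M-V/def2-TZVP//B3LYP-D3(BJ)/def2-SVP in the gas phase on the substituted carbon at substituted nitrogen path, -63.7 kcal/mol, is higher than that on the substituted carbon at terminal nitrogen path, -67.1 kcal/mol.

Where, then, do the two transition states part, and where do they stand together? As for their position on the way to product, the transition state is early in both paths. In addition, the two paths are about the same in the mean share of their change in bond order that the two forming bonds have made and the charge on N2, all at the transition state. That leaves the points of difference to examine, one at a time.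

How evenly are the two new bonds made? The synchronicity at the transition state of the substituted carbon at substituted nitrogen path, 0.74, is smaller than that at the transition state of the substituted carbon at terminal nitrogen path, 1.00. On the second of these, the computed structure gives a direct answer: N5-C9 and N2-C8 are about equally far along at the transition state of the substituted carbon at terminal nitrogen path.

What about the nitrogen with the sulfonyl group, present in both rings? The charge on N5 at the transition state of the substituted carbon at terminal nitrogen path, -0.46 e, is more positive than that at the transition state of the substituted carbon at substituted nitrogen path, -0.50 e.

One check remains for a sceptic: the barriers at the level used for the geometries. There, the barrier in electronic energy above the separated molecules at B3LYP-D3(BJ)/def2-SVP in the gas phase on the substituted carbon at terminal nitrogen path, 13.6 kcal/mol, is higher than that on the substituted carbon at substituted nitrogen path, 9.8 kcal/mol.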